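Look first at what sits around the reacting atoms, before you think about any energy. In `CC(C)[C:4]#[N+:7][O-:6]` the carbon end of the dipole, C4, carries an isopropyl group. C4 is joined through N7 to the oxygen end, O6, and as drawn N7 has the formal positive charge and O6 the formal negative one. In `[CH2:8]=[C:3](C)OC` the double bond runs between C3 and C8. C3 carries a methyl group and a methoxy group, while C8 is a methylene end with two hydrogens.

How can these two molecules meet? The nitrile oxide can lay its two ends across the alkene in two ways, and each way forms two new bonds. On the path called substituted carbon at oxygen, C4-C8 forms and O6-C3 forms, giving `CO[C@@:3]1(C)[CH2:8][C:4](C(C)C)=[N:7][O:6]1`. On the path called substituted carbon at carbon, C4-C3 forms and O6-C8 forms, giving `CO[C@:3]1(C)[CH2:8][O:6][N:7]=[C:4]1C(C)C`. Either way the C3-C8 double bond drops to a single bond, the C4-N7 triple bond drops to a double bond, and the reacting atoms form a ring of five atoms at the transition state. Now compare the two products as drawn. In the first, C3 is bonded to two oxygens, the methoxy oxygen and O6. In the second, C3 keeps the methoxy oxygen as its only oxygen, and O6 sits on C8.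

What can you say from the drawings alone? A blind forecast was made from these structures, before any number existed. The forecaster reasoned that the methoxy group would push electron density onto C8. It reasoned that C3 would be the electron-poor end of the alkene. The forecaster thought that C4 would be the electrophilic end of the dipole. The forecaster argued that C4 should pair with C8 and O6 with C3. The forecaster assumed that the methoxy lone pair would tolerate partial positive charge at C3. The forecaster thought that two oxygens on C3 would be favourable. The forecaster reasoned that on the substituted carbon at carbon path the isopropyl group on C4 would press against both groups on C3. It reasoned that on the other path the small oxygen end would take the substituted carbon. The forecaster judged that these arguments would reinforce each other. The forecaster expected that the substituted carbon at oxygen path would have the lower barrier. The forecaster guessed a definite size for the gap between the two barriers.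

The level is ωB97M-V/def2-TZVP//B3LYP-D3(BJ)/def2-SVP in the gas phase and the energies are given in electronic energy, unless something else is named; a barrier is counted from the separated molecules. As to the direction, the blind forecast that the substituted carbon at oxygen path would have the lower barrier holds: the barrier in electronic energy above the separated molecules at ωB97M-V/def2-TZVP//B3LYP-D3(BJ)/def2-SVP in the gas phase on the substituted carbon at oxygen path, 15.2 kcal/mol, is lower than that on the substituted carbon at carbon path, 20.4 kcal/mol. The blind forecast of 5.0 kcal/mol for the gap by which the substituted carbon at oxygen path would lie below the other, both barriers taken in electronic energy above the separated molecules at ωB97M-V/def2-TZVP//B3LYP-D3(BJ)/def2-SVP in the gas phase, came out 0.2 kcal/mol too small, which counts as a hit.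

What does that leave between the two paths? The substituted carbon at oxygen path is favoured over the substituted carbon at carbon path, of the paths computed, and the barrier in electronic energy above the separated molecules at ωB97M-V/def2-TZVP//B3LYP-D3(BJ)/def2-SVP in the gas phase of the substituted carbon at oxygen path lies 5.2 kcal/mol below that of the substituted carbon at carbon path. For a second look at the barriers, the barrier in electronic energy above the separated molecules at B3LYP-D3(BJ)/def2-SVP in the gas phase on the substituted carbon at carbon path, 15.3 kcal/mol, is higher than that on the substituted carbon at oxygen path, 9.6 kcal/mol. And what of the products? The reaction energy in electronic energy between the separate, relaxed molecules of the two sides at ωB97M-V/def2-TZVP//B3LYP-D3(BJ)/def2-SVP in the gas phase on the substituted carbon at oxygen path, -51.7 kcal/mol, is lower than that on the substituted carbon at carbon path, -41.9 kcal/mol.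

Now step inside the transition states. For the questions that come next, bond orders are Wiberg bond orders in the IAO basis, at B3LYP-D3(BJ)/def2-SVP. How far has each new bond come on the substituted carbon at oxygen path? C4-C8 has covered 29% of the way to its product bond order at the transition state of the substituted carbon at oxygen path, and O6-C3 has covered 15% of the way to its product bond order. On average the two forming bonds stand at 22% of their change in bond order.

Take the other path in the same way. C4-C3 has covered 35% of the way to its product bond order at the transition state of the substituted carbon at carbon path, and O6-C8 has covered 30% of the way to its product bond order. On average the two forming bonds stand at 32% of their change in bond order.

Where do these two saddle points stand along their paths? The transition state is early in both paths. Now set them next to each other, and take the synchronicity of the two forming bonds. The synchronicity at the transition state of the substituted carbon at carbon path, 0.91, is larger than that at the transition state of the substituted carbon at oxygen path, 0.67. Then take the mean of the two forming bonds. The mean share of their change in bond order that the two forming bonds have made at the transition state of the substituted carbon at carbon path, 32%, is larger than that at the transition state of the substituted carbon at oxygen path, 22%.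

Does the barrier go along with this mean share of the change in bond order?

In this pair the lower barrier in electronic energy above the separated molecules at ωB97M-V/def2-TZVP//B3LYP-D3(BJ)/def2-SVP in the gas phase goes with the smaller mean share of their change in bond order that the two forming bonds have made at the transition state.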